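The bonds to make and break, named by their atom labels, come from this drawing: `C/[CH:7]=[CH:8]\O.N=[C:2]=[O:3]>>[H]/N=[C:2]1/[O:3][CH:8](O)[CH:7]1C`. This step is classed by the bonds that change in it: a carbon-carbon bond forms, a carbon-oxygen bond forms, a carbon-carbon double bond becomes a single bond and a carbon-oxygen double bond becomes a single bond; the other members are steps that start from two molecules, taken from a public data set and computed anew, that share this pattern. For the class it counts which bonds change and which of them share an atom, nothing else in the molecules; no member has more than 10 non-hydrogen atoms.

C7-C2 is a new bond, and C8-O3 is a new bond. C8-C7 drops to a single bond, and C2-O3 drops to a single bond. One molecule is an enol, with C7 and C8 as the two carbons of its double bond. C7 carries a methyl group and one hydrogen, and C8 carries a hydroxyl group and one hydrogen. The other molecule is isocyanic acid, a chain of three heavy atoms with C2 in the middle, double-bonded on one side to O3 and on the other to a nitrogen that carries one hydrogen. At the saddle point the reacting atoms form a ring of four atoms. What is new in the product is a four-membered oxetane ring, closed by the two new bonds, with O3 as its oxygen between C2 and C8. C2 now bears the nitrogen as an exocyclic imine, C8 holds O3, the hydroxyl group and one hydrogen, and C7 holds the methyl group and one hydrogen.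

Gas phase, electronic energies, barriers from the separated molecules; the geometries come from B3LYP-D3(BJ)/def2-SVP. From B3LYP/def2-SVP to B3LYP-D3(BJ)/def2-SVP this step's barrier goes from 42.8 kcal/mol to 38.1 kcal/mol: by -4.7 kcal/mol. Its class, 193 steps computed alike, has a median of -5.7 kcal/mol for that change, with eight of ten from -7.1 kcal/mol to -4.8 kcal/mol: this step lies over the upper end of that span. For a next step computed alike expect the barrier at B3LYP-D3(BJ)/def2-SVP within 1.4 kcal/mol of its barrier at B3LYP/def2-SVP plus the class's median: in the class itself that held for eight of ten or more of the steps. Taken as it is, this step's barrier at B3LYP/def2-SVP misses the one at B3LYP-D3(BJ)/def2-SVP by 4.7 kcal/mol; the class's median added gives a sum of 37.1 kcal/mol, 1.0 kcal/mol away: within the allowance; that allowance is the span's longer side from the median: a step can lie beyond the end nearer the median and within the allowance. This step belongs to the 193 steps counted.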